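A: In `COC(=O)[c:3]1[n:10][n:4][cH:6][n:9][n:5]1.CO[C:2]#[CH:8]>>COC(=O)[C@:3]12[N:10]=[N:4][C@H:6]([N:9]=[N:5]1)[C:2](OC)=[CH:8]2`, which bonds have to be made and broken, and how high is the barrier of this step?

B: As drawn, from left to right, this step is a Diels-Alder reaction of an azine with an alkyne. Two bonds have to be made, C3-C8 and C6-C2, and no bond breaks outright. The azine is a six-membered ring of two carbons and four nitrogens, running C3, N10, N4, C6, N9, N5 and back to C3. C3 carries a methyl ester group and C6 a hydrogen, and these two carbons stand opposite each other in the ring. The alkyne has C2 and C8 joined by a triple bond, with a methoxy group on C2 and a hydrogen on C8. The triple bond C8-C2 drops to a double bond. In the ring, C3-N5, C3-N10, N9-C6 and N4-C6 each drop to a single bond, while N5-N9 and N10-N4 each rise to a double bond. What is new in the product is a bicyclic skeleton: C3 and C6 are now bridgeheads, linked by three two-atom bridges, the two nitrogen pairs and C8-C2. C3 keeps its ester group as its fourth substituent, and C6 its hydrogen. In this class two molecules meet at the saddle point; its barriers here are measured from the separated molecules, at B3LYP-D3(BJ)/def2-SVP, on that level's own geometries and harmonic frequencies, each gas ideal at 1 atm, 298.15 K. A free energy of activation holds more than the electronic barrier: the changes in zero-point energy and thermal enthalpy, and the entropy change times minus the temperature. The electronic barrier of this step, 9.7 kcal/mol, becomes 23.2 kcal/mol in free energy: the correction amounts to +13.5 kcal/mol. +13.3 kcal/mol is the entropy term by itself: where two molecules moved and turned freely, one unit does so at the saddle point, and the rest has become vibration. Four in five corrections among 182 counted steps of this class fall between +12.5 kcal/mol and +16.4 kcal/mol; the median is +14.5 kcal/mol; the step told here lies inside that range. A margin of 2.0 kcal/mol around the electronic barrier plus 14.5 kcal/mol took in at least four in five of these steps: keep it for a further step. The rule's answer for this step is 24.2 kcal/mol, the calculated barrier 23.2 kcal/mol; they part by 1.0 kcal/mol: inside the margin.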